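`Clc1ccc([CH:6]=[N+:9]=[N-:2])cc1.CS[CH:7]=[CH2:5]`

Let us put the bonds on the board. C6-C5 forms and N2-C7 forms. Those are the two links that have to be made, and nothing in the drawing is cut outright. The whole change is `Clc1ccc([CH:6]=[N+:9]=[N-:2])cc1.CS[CH:7]=[CH2:5]>>CS[C@@H:7]1[N:2]=[N:9][C@H:6](c2ccc(Cl)cc2)[CH2:5]1`.

One partner is `Clc1ccc([CH:6]=[N+:9]=[N-:2])cc1`. Here C6 is the carbon that carries the chlorophenyl ring and a hydrogen, N9 is the middle nitrogen with the formal positive charge, and N2 is the end nitrogen with the formal negative charge. The other partner is `CS[CH:7]=[CH2:5]`, where C7 bears the methylthio group and C5 is the methylene end. In the product `CS[C@@H:7]1[N:2]=[N:9][C@H:6](c2ccc(Cl)cc2)[CH2:5]1` we read C6 joined to C5 and N2 joined to C7, so a ring closes. The drawing also tells us what happens inside each partner. C6-N9 drops to a single bond, and C5-C7 drops to a single bond. The reacting atoms C6, N9, N2, C7 and C5 form a ring of five atoms at the transition state.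

What do we want to know? How long are the two new contacts at points along the way, and what bond order do they carry there? How does the path run, in how many stages? Where on the path does the transition state sit? And how high is the climb?

We need two conventions on the board. For the bonding, by bond order is meant the Wiberg bond order in the IAO basis, by charge the IAO charge. For the energies, barriers are counted from the complex of the two partners; unless something else is named they are given in electronic energy, in the gas phase, at B3LYP-D3(BJ)/def2-SVP.

Now we walk from the reactant end. On the overall form of the path, the path runs in one stage. We stop at a point near the start of the stretch and look at the two gaps, carbon to carbon and nitrogen to carbon: 23% into the stretch of the path in which the bonds change, the electronic energy at B3LYP-D3(BJ)/def2-SVP in the gas phase stands at 15.6 kcal/mol above the complex of the two partners; C6-C5 is 2.36 Å long (bond order 0.19), N2-C7 is 2.43 Å long (0.15).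

Where is the top? In the calculation, the transition state comes at 38% of the stretch of the path in which the bonds change. As for its character, judged by how far the bond changes have come, the transition state is early.

Next we look beyond the top, again at the same two contacts and at the energy that goes with them. There, 48% into the stretch of the path in which the bonds change, the electronic energy at B3LYP-D3(BJ)/def2-SVP in the gas phase stands at 16.6 kcal/mol above the complex of the two partners; C6-C5 is 2.07 Å long (bond order 0.54), N2-C7 is 2.20 Å long (0.42).

How far along does each new bond reach its midpoint of change? For the carbon-carbon contact, C6-C5 is half changed at 45% of the stretch of the path in which the bonds change. For the nitrogen-carbon contact, N2-C7 is half changed at 53% of that stretch.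

That leaves the height. Along this path the computed climb is an 18.1 kcal/mol barrier in electronic energy above the complex of the two partners at B3LYP-D3(BJ)/def2-SVP in the gas phase. On the same geometries, the second energy evaluation gives a 20.1 kcal/mol barrier in electronic energy above the complex of the two partners at ωB97M-V/def2-TZVP//B3LYP-D3(BJ)/def2-SVP in the gas phase.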